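In `C=[CH:3][NH:6]/[C:1](C)=[CH:7]\N>>[H]/[N:6]=[C:1](\C)[CH:7](N)[CH:3]=C` one bond has to be made, C7-C3, and one has to be broken, N6-C3. Steps of two public data sets, computed anew, with the same pattern of forming, breaking and order-changing bonds between the same elements make up its class.

What does the reactant look like around these atoms? It is a secondary amine: its nitrogen, N6, carries one hydrogen and two carbon substituents. One of these is a vinyl group, attached through C3, which bears one hydrogen and a double bond to a methylene end. The other substituent begins at C1, which bears a methyl group and is joined by a double bond to C7. C7 bears one hydrogen and an amino group. As drawn, that amino group stands on the same side of the double bond as N6.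

Which group changes its place? The vinyl group does. Its attachment atom C3 leaves N6 and ends up on C7, and its own double bond to the methylene end is drawn on both sides of the reaction.

What happens to the atoms that lie between the two ends of this shift? N6-C1 rises to a double bond. C1-C7 drops to a single bond.

How are the reacting atoms arranged at the saddle point? N6, C1, C7 and C3 form a ring of four atoms there.

What is new in the product? It is an imine. N6 now bears its hydrogen and the double bond to C1, with that hydrogen drawn on the same side as the methyl group of C1. C7 now bears C3 as well as its hydrogen, its amino group and C1.

On geometries from B3LYP-D3(BJ)/def2-SVP throughout: electronic energies in the gas phase, with barriers from the minimum at the reactant end of the path. This step's barrier is 71.7 kcal/mol at M06-2X/def2-TZVP and 69.4 kcal/mol at ωB97M-V/def2-TZVP: it moves by -2.3 kcal/mol. That move has a median of -1.6 kcal/mol in its class (196 steps computed alike) and runs from -2.2 kcal/mol to 0.0 kcal/mol in eight of ten: this step lies under the lower end of that span. Add the class's median to a barrier at M06-2X/def2-TZVP: in eight of ten or more of these steps the sum lay within 1.6 kcal/mol of the barrier at ωB97M-V/def2-TZVP; on a next step of the class allow for as much. For this step the sum is 70.1 kcal/mol and the barrier at ωB97M-V/def2-TZVP 69.4 kcal/mol: 0.7 kcal/mol apart, within the allowance; the allowance is the longer of the span's two sides, so a step beyond the span's nearer end can still lie within the allowance; with nothing added the two barriers lie 2.3 kcal/mol apart; this step is itself among the 196 steps counted.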